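Look at the drawing before anything else: `C1CC1[S-:7].C[S:8][S:4]CC#N>>N#CC[S:4][S:7]C1CC1.C[S-:8]`. On the left, S7 carries the negative charge and is bonded to a carbon of a three-membered ring. S4 carries a methylene group, and that methylene bears the cyano group. S8 carries a methyl group, and S4-S8 is the sulfur-sulfur bond of the neutral molecule. What changes? The bond S7-S4 forms and the bond S4-S8 breaks. On the right, the negative charge stands on S8, which keeps its methyl group.

The step drawn here, read from left to right, is a thiol-disulfide exchange, in which a thiolate attacks one sulfur of a disulfide and the other sulfur leaves as a thiolate. This calculation treats one thiolate anion and one disulfide in a continuum model of the solvent, with no explicit solvent molecule and with no thiol or added base.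

Now, what do you quote as the barrier of this one saddle point? Which kind of energy do you mean, and how far apart do the choices lie? Let us walk through them one at a time.

Energies are given in electronic energy at ωB97M-V/def2-TZVP//B3LYP-D3(BJ)/ma-def2-SVP (with p functions on hydrogen) in a conductor-like polarizable continuum model of water and a barrier is counted from the separated molecules, unless something else is named; the geometries were optimised in that medium too. Your starting number is a 6.7 kcal/mol barrier above the separated molecules, in electronic energy at ωB97M-V/def2-TZVP//B3LYP-D3(BJ)/ma-def2-SVP (with p functions on hydrogen) in a conductor-like polarizable continuum model of water.

What happens once the molecule vibrates at its zero point? The same saddle point then stands behind a 7.0 kcal/mol barrier above the separated molecules, in electronic energy with zero-point energy at ωB97M-V/def2-TZVP//B3LYP-D3(BJ)/ma-def2-SVP (with p functions on hydrogen) in a conductor-like polarizable continuum model of water. Going from electronic energy to electronic energy with zero-point energy at B3LYP-D3(BJ)/ma-def2-SVP (with p functions on hydrogen) in a conductor-like polarizable continuum model of water moves the barrier, counted from the separated molecules, by 0.3 kcal/mol: the two values count as about the same.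

And enthalpy? Here you write down a 7.3 kcal/mol barrier above the separated molecules, in enthalpy at ωB97M-V/def2-TZVP//B3LYP-D3(BJ)/ma-def2-SVP (with p functions on hydrogen) in a conductor-like polarizable continuum model of water. Going from electronic energy to enthalpy at B3LYP-D3(BJ)/ma-def2-SVP (with p functions on hydrogen) in a conductor-like polarizable continuum model of water moves the barrier, counted from the separated molecules, by 0.6 kcal/mol: the two values count as about the same.

Next stop, free energy: the calculation arrives at a 17.5 kcal/mol barrier above the separated molecules, in free energy (harmonic, 1 atm) at ωB97M-V/def2-TZVP//B3LYP-D3(BJ)/ma-def2-SVP (with p functions on hydrogen) in a conductor-like polarizable continuum model of water. Going from electronic energy to free energy (harmonic, 1 atm) at B3LYP-D3(BJ)/ma-def2-SVP (with p functions on hydrogen) in a conductor-like polarizable continuum model of water raises the barrier, counted from the separated molecules, by 10.8 kcal/mol.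

How do the low modes enter? With the treatment after Grimme, the saddle point carries a 19.1 kcal/mol barrier above the separated molecules, in free energy (low modes after Grimme, 1 atm) at ωB97M-V/def2-TZVP//B3LYP-D3(BJ)/ma-def2-SVP (with p functions on hydrogen) in a conductor-like polarizable continuum model of water. Going from electronic energy to free energy (low modes after Grimme, 1 atm) at B3LYP-D3(BJ)/ma-def2-SVP (with p functions on hydrogen) in a conductor-like polarizable continuum model of water raises the barrier, counted from the separated molecules, by 12.4 kcal/mol.

One choice remains, the standard state. A standard state is the reference concentration, or pressure, to which the free energy of each dissolved molecule is referred.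

Take the harmonic treatment at the other standard state, and you read a 15.6 kcal/mol barrier above the separated molecules, in free energy (harmonic, 1 M) at ωB97M-V/def2-TZVP//B3LYP-D3(BJ)/ma-def2-SVP (with p functions on hydrogen) in a conductor-like polarizable continuum model of water. Going from electronic energy to free energy (harmonic, 1 M) at B3LYP-D3(BJ)/ma-def2-SVP (with p functions on hydrogen) in a conductor-like polarizable continuum model of water raises the barrier, counted from the separated molecules, by 8.9 kcal/mol.

With the low modes after Grimme at that same standard state, the step shows a 17.2 kcal/mol barrier above the separated molecules, in free energy (low modes after Grimme, 1 M) at ωB97M-V/def2-TZVP//B3LYP-D3(BJ)/ma-def2-SVP (with p functions on hydrogen) in a conductor-like polarizable continuum model of water. Going from electronic energy to free energy (low modes after Grimme, 1 M) at B3LYP-D3(BJ)/ma-def2-SVP (with p functions on hydrogen) in a conductor-like polarizable continuum model of water raises the barrier, counted from the separated molecules, by 10.5 kcal/mol.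

Where does the step lead? The path ends with a reaction energy of 2.1 kcal/mol between the minima at the two ends of the path, in electronic energy at ωB97M-V/def2-TZVP//B3LYP-D3(BJ)/ma-def2-SVP (with p functions on hydrogen) in a conductor-like polarizable continuum model of water. The step also has a reaction energy of 1.4 kcal/mol between the minima at the two ends of the path, in electronic energy at B3LYP-D3(BJ)/ma-def2-SVP (with p functions on hydrogen) in a conductor-like polarizable continuum model of water.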